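The 2-methoxyphenyl member: `COc1ccccc1[C-:8]([CH:3]=[CH2:7])[N+:5]#[C:6]C>>COc1ccccc1[C:8]1=[CH:3][CH2:7][C:6](C)=[N:5]1`. The methoxy member: `CO[C-:8]([CH:3]=[CH2:7])[N+:5]#[C:6]C>>CO[C:8]1=[CH:3][CH2:7][C:6](C)=[N:5]1`. The two reactions shown share their class: either one, taken from left to right as drawn, is a 1,5-electrocyclisation of a C-vinyl nitrile ylide.

A single group separates the two structures: the substituent on C8 is a 2-methoxyphenyl group in the 2-methoxyphenyl member and a methoxy group in the methoxy member. On the left-hand side of each reaction stands an open chain. Its methylene end, C7, is double-bonded to C3, and C3 is joined to C8, which carries a formal negative charge. C8 is bonded to N5, which carries a formal positive charge and is triple-bonded to C6. On the right-hand side stands a neutral five-membered ring of C8, C3, C7, C6 and N5. In both reactions the new bond C6-C7 forms and closes this ring. C8-C3 rises to a double bond, and C3-C7 drops to a single bond. The bond between C6 and N5, triple on the left, is drawn double on the right. The changed group stands on C8 on both sides, directly on an atom whose bonds change. In the methoxy member, the oxygen atom is bonded to C8. In the 2-methoxyphenyl member, a ring carbon is bonded to C8, and the methoxy group of that substituent stands on the neighbouring ring carbon.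

The reaction energies compared are electronic ones, for the gas phase; the structures of reactants and products were optimised once, at B3LYP-D3(BJ)/def2-SVP, and both levels use them; both reaction energies are defined alike: the difference between the reactant and the product, each at its lowest located minimum, with the left-hand side subtracted; lower means further towards the negative; at 1.0 kcal/mol or less apart, two reaction energies are too close to call. At B3LYP/def2-SVP the 2-methoxyphenyl member shows a reaction energy of -44.8 kcal/mol, the methoxy member one of -44.9 kcal/mol; the two differ by 0.1 kcal/mol: too close to call. The 2-methoxyphenyl member's reaction energy at B3LYP-D3(BJ)/def2-SVP amounts to -44.6 kcal/mol, the methoxy member's to -45.8 kcal/mol: the methoxy member is lower in reaction energy by 1.2 kcal/mol. The difference, the methoxy member's reaction energy less the 2-methoxyphenyl member's, is what a formal exchange would cost or give: the methoxy member's reaction forwards together with the 2-methoxyphenyl member's backwards. The 2-methoxyphenyl member's reaction energy shifts by +0.2 kcal/mol between B3LYP/def2-SVP and B3LYP-D3(BJ)/def2-SVP; the methoxy member's shifts by -0.9 kcal/mol; the difference between the two changes by 1.1 kcal/mol, from -0.1 kcal/mol to -1.2 kcal/mol. The count for this class covers 121 pairs built from 108 reactions: a reaction energy shifts by 0.9 kcal/mol in the median, a difference by 0.5 kcal/mol (sizes only); eight in ten differences change by 0.9 kcal/mol at most; a lower member can be named at B3LYP/def2-SVP in 87 pairs: at B3LYP-D3(BJ)/def2-SVP the same member is lower in 78, the other in none, and the call is too close in 9; the pairs counted for the class include this pair. For a pair of the class that was not counted, carry the difference at B3LYP/def2-SVP over unchanged; eight times out of ten the difference at B3LYP-D3(BJ)/def2-SVP lies within 0.9 kcal/mol of that; of the 87 ranked pairs the ranking survives in 78; for a single reaction energy the median shift is 0.9 kcal/mol: above a difference's 0.5 kcal/mol, yet under twice that; the accuracy of either level is not what these counts test. Held against that rule, this pair's difference changes by 1.1 kcal/mol, outside the rule's 0.9 kcal/mol; and a ranking is possible at B3LYP-D3(BJ)/def2-SVP (the methoxy member lower) but not at B3LYP/def2-SVP.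

How often such an estimate holds was counted on some computed cases of the class; for further cases it may hold less often.

The reaction energies are better taken from ωB97M-V/def2-TZVP, which on the same geometries gives -53.3 kcal/mol for the 2-methoxyphenyl member and -54.4 kcal/mol for the methoxy member.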